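`CC(=O)O[CH2:2][C:3]1([N+:6](C)(C)[O-:9])CCC1`

One bond has to be made and two broken: H2-O9 forms, H2-C2 breaks and C3-N6 breaks, in this reaction: `CC(=O)O[CH2:2][C:3]1([N+:6](C)(C)[O-:9])CCC1>>CC(=O)O[CH:2]=[C:3]1CCC1.C[N:6](C)[OH:9]`.

The step drawn here, read from left to right, is a Cope elimination.

What is the reactant? It is an amine oxide and an acetate ester in one molecule. N6 bears two methyl groups and O9, and it carries the formal positive charge, while O9 carries the formal negative charge. N6 is bonded to C3, an atom of a four-membered carbon ring. C3 is also bonded to C2, and C2 holds the oxygen of the ester, H2 and one further hydrogen.

What happens at these atoms? H2 passes from C2 to O9. C3-N6 breaks, and C2-C3 rises to a double bond.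

What comes out? Two molecules do. One is the acetate ester of an enol, with its double bond between the ring atom C3 and C2, which keeps the ester oxygen and one hydrogen. The other is dimethylhydroxylamine, neutral, with the former H2 on O9 and O9 on N6.

The geometries are those optimised in the gas phase, and a solvent model enters by single-point energies on them; every barrier here is an electronic energy at B3LYP-D3(BJ)/def2-SVP; a barrier is counted from the reactant at its lowest located minimum. This step has a barrier of 23.6 kcal/mol in the gas phase and one of 25.7 kcal/mol in a conductor-like polarizable continuum model of toluene, a shift of +2.1 kcal/mol with the change of medium. Looking at all 73 counted steps of this class, the median shift of the barrier is +2.4 kcal/mol; eight of ten lie between +1.4 kcal/mol and +3.0 kcal/mol; this step, itself counted, lies within that span. Turning to a further step of this class, the estimate of the barrier in the conductor-like model of toluene is the value in the gas phase plus 2.4 kcal/mol; the margin that goes with the estimate is 1.0 kcal/mol, the farthest that the span runs from its median; such a margin leaves the continuum model's own error aside. This step's barrier by the rule is 23.6 kcal/mol plus 2.4 kcal/mol, which is 26.0 kcal/mol; the barrier computed in the conductor-like model of toluene is 25.7 kcal/mol; the gap, 0.3 kcal/mol, lies inside the margin; had nothing been added, 2.1 kcal/mol would lie between the two. This step's gas-phase barrier is better taken from ωB97M-V/def2-TZVP, which on the same geometries gives 31.2 kcal/mol.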